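Question: follow the reaction `C1CC1[N+:7](=[CH2:2])[O-:5].C[C:8](C=O)=[CH2:9]>>C[C@:8]1(C=O)[CH2:2][N:7](C2CC2)[O:5][CH2:9]1` along its path, and state where the transition state lies, how high the barrier stands and what the reaction energy is.

In `[CH2:2]=[N+:7]([O-:5])C1CC1` the nitrogen N7 carries the cyclopropyl ring, the oxygen O5 and the methylene carbon C2, to which it is joined by a double bond; N7 bears the positive formal charge and O5 the negative one. The atoms C2, N7 and O5 form a chain with N7 in the middle. In `[CH2:9]=[C:8](C)C=O` the alkene carbon C8 carries a methyl group and a formyl group, while C9 is a methylene end. The drawn product `C[C@@:8]1(C=O)[CH2:9][O:5][N:7](C2CC2)[CH2:2]1` holds a five-membered ring. That ring runs through C8, C2, N7, O5 and C9, with the cyclopropyl ring still on N7 and the methyl and formyl groups still on C8. Neither N7 nor O5 carries a formal charge there.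

Two bonds form, C2-C8 and O5-C9. C2-N7 drops to a single bond, and C8-C9 drops to a single bond. The step drawn here, read from left to right, is a 1,3-dipolar cycloaddition of a nitrone to an alkene. At the transition state the reacting atoms form a ring of five atoms. The calculation treats the exo form, with the formyl group as reference group on the alkene, and the s-trans arrangement of the carbonyl group on C8. The path runs in one stage.

Throughout, by bond order is meant the Wiberg bond order in the IAO basis, by charge the IAO charge. Further, what follows is electronic energy at B3LYP-D3(BJ)/def2-SVP in the gas phase, with each barrier counted from the complex of the two partners, wherever nothing else is named.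

The atoms to look at are C2 and C8, and O5 and C9. Once 25% of the stretch of the path in which the bonds change lies behind, the electronic energy at B3LYP-D3(BJ)/def2-SVP in the gas phase has come to 8.4 kcal/mol above the complex of the two partners; C2-C8 measures 2.54 Å (bond order 0.11), O5-C9 measures 2.25 Å (0.17).

Where does the transition state lie? The transition state lies at 55% of the stretch of the path in which the bonds change. How far have the bond changes come there? Judged by how far the bond changes have come at the transition state, 44% on average (under 40% early, over 60% late), the transition state is central; the per cent of the stretch says where it lies on the way, which is another measure. How high is the barrier? The climb comes out as a barrier of 14.8 kcal/mol above the complex of the two partners, in electronic energy at B3LYP-D3(BJ)/def2-SVP in the gas phase. Beside it stands a barrier of 17.3 kcal/mol above the complex of the two partners, in electronic energy at ωB97M-V/def2-TZVP//B3LYP-D3(BJ)/def2-SVP in the gas phase.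

Turning to C2-C8 and O5-C9 there, once 55% of the stretch of the path in which the bonds change lies behind, the electronic energy at B3LYP-D3(BJ)/def2-SVP in the gas phase has come to 14.8 kcal/mol above the complex of the two partners; C2-C8 measures 2.18 Å (bond order 0.38), O5-C9 measures 1.95 Å (0.47). The path goes on beyond the point at 55% of that stretch: the energy there is still 28.1 kcal/mol above the minimum at the product end of the path. The calculation gives a -13.3 kcal/mol reaction energy between the minima at the two ends of the path, in electronic energy at B3LYP-D3(BJ)/def2-SVP in the gas phase.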